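The question: in the step `CCC[C@@H:8]1[CH:4]=[CH:1][CH:9]=[CH:2]1>>CCC[C:8]1=[CH:4][CH:1]=[CH:9][CH2:2]1`, which bonds change, and between which named atoms?

As drawn, from left to right, this step is a [1,5]-sigmatropic hydrogen shift.

On C8 of `CCC[CH:8]1[CH:4]=[CH:1][CH:9]=[CH:2]1` sit a straight propyl chain and H8, and C8 is the one saturated carbon of the ring; it is not a stereocentre, and its stereo mark in the drawing of the step comes only from the labels. The molecule has one five-membered ring of carbon atoms with two double bonds. Next to C8 stand C4 and C2, each bearing one hydrogen of its own. C4 is double-bonded to C1, C2 is double-bonded to C9, and C1 and C9, with one hydrogen each, are joined by a single bond. C4, C1, C9 and C2 make up a diene, and C8 closes the ring by bonding to both of its ends.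

H8 is the atom that changes partners. The H8-C8 bond breaks and H8-C2 forms in the same step. C8 and C2 are neighbours in the ring on both sides of the arrow, and the single bond between them is absent from the changes. C8-C4 rises to a double bond, and C1-C9 rises to a double bond. C4-C1 drops to a single bond, and C9-C2 drops to a single bond. The propyl chain and the hydrogens on C4, C1 and C9 stay as drawn, and every carbon keeps its carbon neighbours.

The product `CCC[C:8]1=[CH:4][CH:1]=[CH:9][CH2:2]1` is an isomer of the reactant. New in it is a diene spanning C8, C4, C1 and C9, with the propyl chain on its end carbon C8, which now bears no hydrogen. C2 is now the saturated ring carbon, a methylene holding the former H8 beside its own hydrogen, and the drawing has no stereo mark left.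

Both barriers count from the reactant at its lowest located minimum, at B3LYP-D3(BJ)/def2-SVP in the gas phase, with geometries and harmonic frequencies of that level; in this class one molecule passes through the saddle point.

Added here is the change in zero-point energy, the energy that a molecule's vibrations keep even at absolute zero.

In electronic energy 24.3 kcal/mol, with zero-point energy 22.0 kcal/mol: this reaction's correction comes to -2.3 kcal/mol.

Four in five of 610 counted reactions of the class show a correction from -3.5 kcal/mol to -2.4 kcal/mol, median -3.0 kcal/mol.

A margin of 0.6 kcal/mol around the electronic barrier less 3.0 kcal/mol took in at least four in five of these reactions: keep it for a further reaction.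

24.3 kcal/mol less 3.0 kcal/mol leaves 21.3 kcal/mol; computed: 22.0 kcal/mol; the gap, 0.7 kcal/mol, lies outside the margin.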